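Student: For `C[N+:6]([CH-:7][C:9](Cl)=[CH2:3])=[CH2:4]>>C[N:6]1[CH:7]=[C:9](Cl)[CH2:3][CH2:4]1`, which bonds change, how high is the barrier, and how far does that number differ from level to level?

Tutor: Start with the one new bond that has to be made: C4-C3 forms, joining the two methylene ends. Nothing leaves the molecule. Three drawn bonds change their order instead: N6-C4 drops to a single bond, C9-C3 drops to a single bond, and C7-C9 rises to a double bond. The reactant carries a positive charge on N6 and a negative charge on C7, while the product carries neither. The chlorine stays on C9 and the methyl group stays on N6. The product has a five-membered ring of N6, C7, C9, C3 and C4.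

As drawn, from left to right, this step is a 1,5-electrocyclisation of a C-vinyl azomethine ylide.

The saddle point and the minima on both sides were optimised at B3LYP-D3(BJ)/def2-SVP, and every other level here is a single point on those geometries. So two questions are open. How high is the barrier at the geometry's own level, and what does each of the other levels give for this same saddle point? Unless something else is named, an energy here is an electronic energy at B3LYP-D3(BJ)/def2-SVP in the gas phase, and a barrier is counted from the reactant at its lowest located minimum.

The calculation puts the ring closure at a barrier in electronic energy above the reactant at its lowest located minimum at B3LYP-D3(BJ)/def2-SVP in the gas phase that comes to 10.6 kcal/mol. The next single point carries a barrier in electronic energy above the reactant at its lowest located minimum at B3LYP/def2-SVP//B3LYP-D3(BJ)/def2-SVP in the gas phase that comes to 11.1 kcal/mol. Two levels then share one functional and differ in basis set. These carry a barrier in electronic energy above the reactant at its lowest located minimum at ωB97X-D/def2-SVP//B3LYP-D3(BJ)/def2-SVP in the gas phase that comes to 9.9 kcal/mol and a barrier in electronic energy above the reactant at its lowest located minimum at ωB97X-D/6-311+G(d,p)//B3LYP-D3(BJ)/def2-SVP in the gas phase that comes to 10.2 kcal/mol. The remaining two single points carry a barrier in electronic energy above the reactant at its lowest located minimum at ωB97M-V/def2-TZVP//B3LYP-D3(BJ)/def2-SVP in the gas phase that comes to 9.8 kcal/mol and a barrier in electronic energy above the reactant at its lowest located minimum at M06-2X/def2-TZVP//B3LYP-D3(BJ)/def2-SVP in the gas phase that comes to 11.3 kcal/mol.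

Now the reaction energies, taken in the same order. The geometry's own level has a reaction energy in electronic energy between the separate, relaxed molecules of the two sides at B3LYP-D3(BJ)/def2-SVP in the gas phase that comes to -36.3 kcal/mol. The next single point has a reaction energy in electronic energy between the separate, relaxed molecules of the two sides at B3LYP/def2-SVP//B3LYP-D3(BJ)/def2-SVP in the gas phase that comes to -36.2 kcal/mol. The pair with the shared functional has a reaction energy in electronic energy between the separate, relaxed molecules of the two sides at ωB97X-D/def2-SVP//B3LYP-D3(BJ)/def2-SVP in the gas phase that comes to -44.3 kcal/mol and a reaction energy in electronic energy between the separate, relaxed molecules of the two sides at ωB97X-D/6-311+G(d,p)//B3LYP-D3(BJ)/def2-SVP in the gas phase that comes to -42.5 kcal/mol. The last two have a reaction energy in electronic energy between the separate, relaxed molecules of the two sides at ωB97M-V/def2-TZVP//B3LYP-D3(BJ)/def2-SVP in the gas phase that comes to -42.7 kcal/mol and a reaction energy in electronic energy between the separate, relaxed molecules of the two sides at M06-2X/def2-TZVP//B3LYP-D3(BJ)/def2-SVP in the gas phase that comes to -39.5 kcal/mol.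

How far is each barrier from the one at the geometry's own level? Take the levels once more in the same order. Set against B3LYP-D3(BJ)/def2-SVP, B3LYP/def2-SVP//B3LYP-D3(BJ)/def2-SVP moves the barrier, counted from the reactant at its lowest located minimum, by 0.5 kcal/mol, which counts as about the same, both in electronic energy in the gas phase. Next comes the pair with the shared functional. Set against B3LYP-D3(BJ)/def2-SVP, ωB97X-D/def2-SVP//B3LYP-D3(BJ)/def2-SVP moves the barrier, counted from the reactant at its lowest located minimum, by 0.7 kcal/mol, which counts as about the same, both in electronic energy in the gas phase. Set against B3LYP-D3(BJ)/def2-SVP, ωB97X-D/6-311+G(d,p)//B3LYP-D3(BJ)/def2-SVP moves the barrier, counted from the reactant at its lowest located minimum, by 0.4 kcal/mol, which counts as about the same, both in electronic energy in the gas phase. Two single points are left. Set against B3LYP-D3(BJ)/def2-SVP, ωB97M-V/def2-TZVP//B3LYP-D3(BJ)/def2-SVP moves the barrier, counted from the reactant at its lowest located minimum, by 0.8 kcal/mol, which counts as about the same, both in electronic energy in the gas phase. Set against B3LYP-D3(BJ)/def2-SVP, M06-2X/def2-TZVP//B3LYP-D3(BJ)/def2-SVP moves the barrier, counted from the reactant at its lowest located minimum, by 0.7 kcal/mol, which counts as about the same, both in electronic energy in the gas phase.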